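`C[c:9]1[n:3][n:7](-c2cccc(F)c2)[c:6](=O)[o:5]1`

As drawn, the five-membered ring carries a methyl group on C9 and a meta-fluorophenyl group on N7, and C6 bears a carbonyl oxygen outside the ring: `C[c:9]1[n:3][n:7](-c2cccc(F)c2)[c:6](=O)[o:5]1>>C[C:9]#[N+:3][N-:7]c1cccc(F)c1.O=[C:6]=[O:5]`. As drawn, from left to right, this step is a loss of carbon dioxide from a 1,3,4-oxadiazol-2(3H)-one to a nitrile imine. Going round the ring of `C[c:9]1[n:3][n:7](-c2cccc(F)c2)[c:6](=O)[o:5]1`, the atoms run C9, N3, N7, C6, O5 and back to C9. C9 has N3 and O5 as ring neighbours, and the methyl group is its one substituent. N3 carries nothing beyond its two ring neighbours. N7 stands between N3 and C6 and is the ring nitrogen with the aryl group on it. The fluorine on that aryl ring stands meta to the carbon bonded to N7. C6 stands between N7 and O5, and its carbonyl oxygen has no label. O5 is the ring oxygen, bonded to both C9 and C6. Two bonds break in this step, C9-O5 and N7-C6, and both are ring bonds. The five-membered ring is therefore opened at two places and comes apart into two fragments. One fragment contains C6, O5 and the carbonyl oxygen. C6-O5 rises to a double bond, and C6 now bears two double bonds to oxygen in carbon dioxide, `O=C=O`. The other fragment is the open chain `C[C:9]#[N+:3][N-:7]c1cccc(F)c1`. C9-N3 rises to a triple bond, with the methyl group still on C9. N3 bears a formal positive charge, and N7 bears a formal negative charge and keeps the aryl group. On geometries from B3LYP-D3(BJ)/def2-SVP throughout: electronic energies in the gas phase, with barriers from the reactant at its lowest located minimum. +0.6 kcal/mol: by so much this step's barrier moves from M06-2X/def2-TZVP, 59.0 kcal/mol, to ωB97M-V/def2-TZVP, 59.6 kcal/mol. Among the 83 steps of its class computed alike the median move is +0.8 kcal/mol; between +0.5 kcal/mol and +1.4 kcal/mol lie eight of ten: this step lies inside that span. In eight of ten or more of these steps the class's median, added to the barrier at M06-2X/def2-TZVP, gave the barrier at ωB97M-V/def2-TZVP to within 0.6 kcal/mol: on a next step of the class computed alike allow for that much. This step's own sum, 59.8 kcal/mol, misses its barrier at ωB97M-V/def2-TZVP by 0.2 kcal/mol: within the allowance; without the median added the miss is 0.6 kcal/mol; this step is one of the 83 steps counted.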